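Two bonds have to be made in `C[C:2](=[O:7])[C:1](c1ccncc1)=[C:9]=[O:10].FC(F)(F)[CH:4]=[O:8]>>C[C:2]1=[C:1](c2ccncc2)[C:9](=[O:10])[O:8][C@H:4](C(F)(F)F)[O:7]1`: O7-C4 forms and C9-O8 forms, and no bond has to be broken outright. Everything else is bookkeeping of double bonds. In the ketene `C[C:2](=[O:7])[C:1](=[C:9]=[O:10])c1ccncc1`, C1 carries the pyridine ring, the acetyl carbon C2 and the ketene carbon C9, and C9 is double-bonded to O10. C2 bears the methyl group and is double-bonded to O7. The aldehyde `[O:8]=[CH:4]C(F)(F)F` has its carbonyl between C4 and O8, with the trifluoromethyl group and one hydrogen on C4.

The acetyl oxygen O7 ends up on the aldehyde carbon C4, and the aldehyde oxygen O8 ends up on the ketene carbon C9. So each molecule brings one ring oxygen. O7-C2 drops to a single bond, and C4-O8 drops to a single bond. C1-C9 drops to a single bond too, and C2-C1 rises to a double bond. C9 is drawn with its carbonyl to O10 on both sides of the arrow, and on the product side it carries O8 as well.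

The product `C[C:2]1=[C:1](c2ccncc2)[C:9](=[O:10])[O:8][C@H:4](C(F)(F)F)[O:7]1` is a six-membered ring of four carbons and two oxygens. Its one carbon-carbon double bond has the methyl group at one end and the pyridine ring at the other, and the ring carbonyl stands next to that double bond. C4 is a stereocentre in the drawing, holding hydrogen, the trifluoromethyl group and both ring oxygens. Every atom of both starting molecules is still there in the product, so nothing has to be carried away at the end of the job.

Each number in a solvent rests on single points at the gas-phase geometries, in electronic energy at B3LYP-D3(BJ)/def2-SVP, and is set against the gas phase; the barrier is counted from the complex of the two partners; up to 0.5 kcal/mol counts as about the same. The calculation gives this step a barrier of 8.7 kcal/mol in the gas phase. Acetonitrile lowers the barrier by 0.6 kcal/mol in the conductor-like model and lowers it by 0.9 kcal/mol in SMD. Toluene lowers the barrier by 0.3 kcal/mol in the conductor-like model and lowers it by 0.5 kcal/mol in SMD: both count as about the same as in the gas phase. Between the two solvents in the conductor-like model the barrier differs by 0.3 kcal/mol, which counts as about the same. Charges are IAO charges. The labelled atoms are, as drawn, C2 and O7 of the acetyl group, C1, C9 and O10 of the ketene, and C4 and O8 of the aldehyde; at them O7-C4 and C9-O8 form, O7-C2, C1-C9 and C4-O8 drop to single bonds, and C2-C1 rises to a double bond. At the transition state the labelled atoms bear about as much charge, signs aside, as at the reactant end of the path. In every 100 steps computed alike whose labelled atoms bear about as much charge, signs aside, at the transition state, acetonitrile in the conductor-like model lowers the barrier in 47, raises it in 18 and leaves it about the same in 35: this step belongs to the 47 with the lower barrier; in SMD acetonitrile lowers this step's barrier.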